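I start here: `[Pd+:5]<-1<-2(<-[CH:3](C#N)=[CH2:1]2)([c:4]2n3c(cnc(c3)C)nc2-c2ccccc2)<-[P:6](c2ccccc2)(c2ccccc2)CCC[P:2]1(c1ccccc1)c1ccccc1>>[Pd+:5]<-1<-2([C@H:3](C#N)[CH2:1][c:4]13c(nc1cnc(C)cn13)-c1ccccc1)<-[P:6](c1ccccc1)(c1ccccc1)CCC[P:2]2(c1ccccc1)c1ccccc1`. As drawn, C4-C1 forms, Pd5-C1 breaks and Pd5-C4 loosens. The step is the shift of an aryl carbon from cationic palladium to a bound alkene. I turn to the metal. At the start Pd5 carries bis(diphenylphosphino)propane. The source of coordinates and energies is the neural network potential OrbMol v2. I see that C4 belongs to a five-membered ring fused to a six-membered ring, and a phenyl sits on the carbon beside it. The nitrile sits on C3, and C1 carries only hydrogens. The complex is a singly charged cation, computed without a counterion. On Pd5, C4 lies opposite P2 at the start and C3 opposite P6 at the end, and no rearranged form was calculated. The alkene starts near the plane of the other ligands, so no turn from an upright form is in the barrier.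

The forecaster was given the drawing, the kind of step, the method and a note on the starting form, and no number. The forecaster took C4 for a good nucleophile, the electron-rich position of the five-membered ring, and saw it attacking C1, the unsubstituted end of an alkene made electron-poor by the nitrile. It judged that this polarity match and the cationic metal would ease the step, and that palladium landing on C3 beside the nitrile would gain a well-stabilised metal-carbon bond. Against this, the forecaster counted the phenyl beside C4, the ring edge and the phenyl groups of the diphosphine, all pressing on an aryl that also had to twist upright, while the firm hold on the alkene through back-donation had to be partly given up. The barrier it settled on was a middling one, ordinary for cationic insertions and a little under that of a simple alkene. The exchange of a pi bond for a sigma bond looked strongly downhill, yet the open site at the end, filled only by a weak side-on contact through C4, was taken to pay back part of the gain. The saddle point was pictured as tight, with the new bond from C4 to C1 forming fairly late and Pd5-C4 stretching only a little as the metal kept its hold.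

Now I read the result. OrbMol v2 imitates ωB97M-V/def2-TZVPD; a small network taught at that level on similar steps corrected the electronic energies. I take the energies first. Gas-phase electronic energy is meant, counted from the starting minimum. The step climbs over a 2.8 kcal/mol barrier. The barrier is that of one initial conformer. The forecast of 14.0 kcal/mol for the barrier proved 11.2 kcal/mol too high. The step ends 25.1 kcal/mol below its start. On end minus start the forecaster said -11.0 kcal/mol, which is 14.1 kcal/mol too high. The electronic energies hold no zero-point energy. In one direction, forward or back, the barrier lies near the method's error.

I follow the atoms next. At the saddle point C4-C1 is 2.14 Å; it is 2.67 Å at the start and 1.52 Å at the end. For C4-C1 at the transition state the guess stood at 2.05 Å, 0.09 Å too short. Pd5-C4 is 2.05 Å at the start and 2.07 Å in the transition state. The guess of 2.12 Å for Pd5-C4 in the transition structure was 0.05 Å too long. At the start Pd5-C1 is 2.42 Å, at the saddle point 2.47 Å, at the end 2.70 Å. C4 stays on Pd5 at the end in a looser hold, drawn as an arrow. Pd5-C3 goes from 2.20 Å in the transition structure to 2.08 Å at the end. At the start C3-C1 is 1.36 Å, at the transition state 1.41 Å, at the end 1.54 Å. I check the diphosphine last. At the transition state Pd5-P2 stands at 2.34 Å; it is 2.38 Å at the start and 2.27 Å at the end. Pd5-P6 is 2.29 Å at the start, 2.29 Å at the transition state and 2.36 Å at the end. At the start the angle P2-Pd5-P6 is 89°, at the transition state 89°, at the end 90°. Just this one step of the cycle was computed.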